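Notes to self, the groups at the reacting atoms, read straight off the drawing: `C/[N+:3]([O-:9])=[CH:2]/c1ccccc1F.FC(F)(F)[C:8]#[CH:6]>>C[N:3]1[O:9][C:8](C(F)(F)F)=[CH:6][C@H:2]1c1ccccc1F`. As drawn, from left to right, this step is a 1,3-dipolar cycloaddition of a nitrone to an alkyne.

Nitrone side: C2 carries one hydrogen and an ortho-fluorophenyl ring, with the fluorine on the ring carbon next to the point of attachment. C2 is double-bonded to N3. N3 has the formal plus charge and carries a methyl group as well as O9, and O9 has the formal minus charge. The three atoms that react on this side are C2, N3 and O9, with the aryl ring at the carbon end.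

Alkyne side: C6 is the terminal carbon and carries one hydrogen. C8 carries the trifluoromethyl group. C6-C8 is the triple bond.

Now the pairing, as drawn. C2 joins C6 and O9 joins C8, so the aryl-bearing carbon ends up on the hydrogen-bearing alkyne carbon, and the oxygen ends up on the carbon with the trifluoromethyl group. Two bonds form: C2-C6 and O9-C8. C2-N3 drops to a single bond. C6-C8 drops to a double bond. At the saddle point the reacting atoms form a ring of five atoms.

New in the product: a five-membered ring with nitrogen and oxygen as neighbours, one double bond in that ring, and no formal charges. C2 is now a stereocentre, drawn with one configuration, bearing its hydrogen, the aryl ring, N3 and C6. C8 bears O9 and the trifluoromethyl group.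

Geometries from B3LYP-D3(BJ)/def2-SVP; on them electronic energies in the gas phase, barriers from the separated molecules. Between B3LYP-D3(BJ)/def2-SVP and B3LYP-D3(BJ)/def2-TZVP this step's barrier moves by +5.2 kcal/mol: from 6.8 kcal/mol to 12.0 kcal/mol. The class's own record, 194 steps computed alike: a median move of +4.6 kcal/mol, eight of ten from +3.8 kcal/mol to +5.4 kcal/mol: this step lies inside that span. A next step of this class computed alike: its barrier at B3LYP-D3(BJ)/def2-SVP plus the class's median, give or take 0.8 kcal/mol, is what to expect at B3LYP-D3(BJ)/def2-TZVP: it held in eight of ten or more of these steps. Tried on this step: 11.4 kcal/mol expected, 12.0 kcal/mol found at B3LYP-D3(BJ)/def2-TZVP: off by 0.6 kcal/mol, inside the allowance.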